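`N#CC[N:7]=[N+:3]=[N-:2].CO[C:6](C)=[CH2:8]`

N7-C6 and N2-C8 are the bonds to be made in `N#CC[N:7]=[N+:3]=[N-:2].CO[C:6](C)=[CH2:8]>>CO[C@:6]1(C)[N:7](CC#N)[N:3]=[N:2][CH2:8]1`.

As drawn, from left to right, this step is a 1,3-dipolar cycloaddition of an azide to an alkene.

What is the azide? It is `N#CC[N:7]=[N+:3]=[N-:2]`, a chain of three nitrogens, N7, N3 and N2, with a formal plus charge on N3 and a formal minus charge on N2. N7 is the substituted end: it carries a methylene group, and that methylene carries the cyano group.

What is the alkene? It is `[CH2:8]=[C:6](C)OC`, with its double bond between C6 and C8. C6 bears a methoxy group and a methyl group, and C8 is a methylene end with two hydrogens.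

Which end meets which? The substituted end of the azide bonds to the carbon with the two substituents, and the open end of the azide bonds to the methylene end.

What is gone on the product side? No bond breaks outright. N7-N3 drops to a single bond, and C6-C8 drops to a single bond.

What is the product? It is `CO[C@@:6]1(C)[CH2:8][N:2]=[N:3][N:7]1CC#N`, an uncharged ring of five atoms, C6, N7, N3, N2 and C8, with its one double bond between N3 and N2. C6 now holds four different groups and is a stereocentre, drawn in one configuration.

Reaction energies are differences between the separate, relaxed molecules of the two sides; the comparison is of electronic energies in the gas phase; both levels are run on one set of geometries, from B3LYP-D3(BJ)/def2-SVP.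

At M06-2X/def2-TZVP this step's reaction energy is -29.7 kcal/mol; at ωB97M-V/def2-TZVP it is -32.9 kcal/mol, a shift of -3.2 kcal/mol.

Within the class, over 636 counted steps, the median shift is -3.4 kcal/mol, with eight of ten between -4.0 kcal/mol and -2.8 kcal/mol; among those counted, this step lies inside that span.

For a further step in this class, the class's rule gives its reaction energy at ωB97M-V/def2-TZVP as the one at M06-2X/def2-TZVP less 3.4 kcal/mol, usually to within 0.6 kcal/mol (how far the span above reaches from its median); such a margin covers the move from one level to the other and says nothing of the error left at the second.

This step by the rule: -29.7 kcal/mol less 3.4 kcal/mol comes to -33.1 kcal/mol, where ωB97M-V/def2-TZVP gives -32.9 kcal/mol, a gap of 0.2 kcal/mol, inside the margin.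

How often such an estimate holds was counted on some computed cases of the class; for further cases it may hold less often.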